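`[C:5]1([c:2]2cc(C)c(cc2)O)([CH2:7][CH2:4][CH2:8][CH2:1][CH2:6]1)[c:3]1cc(c(O)cc1)C`

The moving part here is the cyclohexane ring C5-C7-C4-C8-C1-C6 of `[C:5]1([c:2]2cc(C)c(cc2)O)([CH2:7][CH2:4][CH2:8][CH2:1][CH2:6]1)[c:3]1cc(c(O)cc1)C`. Carbon C5 carries both phenol rings, through C2 and C3, and each of those rings holds a hydroxyl group opposite that link and a methyl group beside the hydroxyl. The motion is a cyclohexane ring moving out of its chair. C2 on C5 is equatorial and C3 on C5 is axial in the starting chair. A chair with an axial group need not be the lower of the ring's two chairs. A chair stands at the start and a twist-boat at the end. A neural network potential named OrbMol v2 provided both geometries and energies.

The forecaster started from the plain cyclohexane profile, taking its barrier and its twist-boat as the baseline. The quaternary centre C5 then changed that picture: the aryl ring on C3 was judged to press against the axial hydrogens across the ring, though it could turn its face to ease this, while the aryl ring on C2 sat gauche to the hydrogens on C6 and C7, leaving the chair already somewhat strained. In the twist-boat the forecaster saw both aryl groups splaying into more equivalent positions, which removed much of that contact and stabilised the end form relative to the parent, with new flagpole contacts limiting the gain if C5 landed near a bow position. On the way up, torsions around C5 had to pass near eclipsing, which cost more with two bulky groups on C5, yet relief of the axial strain began early. The forecaster judged that these effects nearly cancelled and kept the barrier at the parent's level or slightly under it. The methyl and hydroxyl groups were dismissed as remote, acting only through weak dispersion between the aryl rings, and that dispersion was taken as largely preserved.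

Gas-phase electronic energy is meant, measured from the starting minimum. The ring crosses a barrier of 8.9 kcal/mol. The path was followed from one starting conformer. The forecast of 10.0 kcal/mol for the barrier proved 1.1 kcal/mol too high. The end lies 5.8 kcal/mol above the start. The forecast of 4.6 kcal/mol for the end minus the start came out 1.2 kcal/mol too low. The twist-boat then faces 3.1 kcal/mol for the reverse step. The potential approximates ωB97M-V in def2-TZVPD. In the chair the total pucker of the ring is 0.58 Å, at the transition state 0.57 Å, in the twist-boat 0.76 Å. Other ways out of this chair, and the other chair, were not computed.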